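Bonds to make and bonds to step down, in `[CH:4]#[N+:7][S-:2].c1ccc([C:3]2=[CH:5]CCC2)nc1>>c1ccc([C@@:3]23CCC[C@@H:5]2[CH:4]=[N:7][S:2]3)nc1`: C4-C5 forms, S2-C3 forms, C5-C3 drops to a single bond, and C4-N7 goes from triple to double as drawn.

The step drawn here, read from left to right, is a 1,3-dipolar cycloaddition of a nitrile sulfide to an alkene.

The nitrile sulfide is `[CH:4]#[N+:7][S-:2]`. Read along the chain: C4 is a carbon with one hydrogen, triple-bonded to N7, and N7 is bonded to S2. As drawn, N7 carries the formal plus charge and S2 the formal minus charge. That hydrogen is the only substituent on the chain; N7 and S2 carry nothing beyond their neighbours in it.

The alkene is `c1ccc([C:3]2=[CH:5]CCC2)nc1`, a cyclopentene ring with its double bond between C3 and C5. C3 is the substituted end: it carries a pyridyl group, attached through the pyridine carbon next to the ring nitrogen, and a ring methylene. C5 is the other alkene carbon: it carries one hydrogen and a ring methylene. Three methylene groups link C5 back to C3 around the ring.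

Now pair the ends. C4 goes to C5, the alkene carbon with the hydrogen. S2 goes to C3, the alkene carbon with the pyridyl group. The two carbons that bear a hydrogen end up as neighbours, and the sulfur lands on the substituted carbon.

The product is `c1ccc([C@@:3]23CCC[C@@H:5]2[CH:4]=[N:7][S:2]3)nc1`. A new five-membered ring holds C4, N7, S2, C3 and C5, in that order around the ring, and it shares the C5-C3 edge with the old carbocycle, which is still five-membered. The product is therefore a fused bicycle. C4 keeps its hydrogen and now has a double bond to N7, N7 has a single bond to S2, and the formal charges are gone. C3 now has four neighbours, none of them hydrogen: S2, C5, the pyridyl group and a ring methylene. C5 has C4, C3, a ring methylene and its hydrogen. Both C3 and C5 are stereocentres as drawn. The pyridine ring is untouched. No bond breaks in the drawing, so the step comes down to two new bonds and two changes of order.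

How far a bond has come means the share that it has made of its change in Wiberg bond order between the path's two ends; energies are electronic, at B3LYP-D3(BJ)/def2-SVP, in the gas phase, counted from the complex of the two partners. 13.5 kcal/mol up to the saddle point, -32.9 kcal/mol from end to end of the path. The saddle point in numbers: C4-C5 2.17 Å (bond order 0.30) and S2-C3 3.05 Å (bond order 0.16). At the saddle point the two forming bonds have come 23% of their way on the mean; its class, 410 steps computed alike, has a median of 27%, with eight of ten from 22% to 32%: this step lies at the lower edge of that span, within a point of its end. Of these steps the half with a reaction energy of -33.6 kcal/mol or under has its saddle points at a median of 26%, the other half at 29%: in this class the bonds have come less far at the saddle points of the more downhill steps; this step is of the less downhill half. Three classes computed alike, in the order of their median reaction energies, each with that median and with the median of how far the bonds have come at its saddle points: this step's own class, 410 steps: -33.6 kcal/mol, 27%; 90 steps of the kind a [3,3]-sigmatropic rearrangement of an allylic imidate to an amide (the Overman type): -19.1 kcal/mol, 45%; 71 steps of the kind a 1,3-dipolar cycloaddition of nitrous oxide to an alkene: +0.9 kcal/mol, 42%. Within 5 points of the median of this step's class: there lie eight of ten or more of its steps, and so much a next step of the class has to allow for; less far the more downhill that next step is. For steps of this kind the more reliable ωB97M-V/def2-TZVP puts the reaction energy about 10 kcal/mol lower than B3LYP-D3(BJ)/def2-SVP does, which would make it about -43 kcal/mol for this step. At ωB97M-V/def2-TZVP the median reaction energy for this step's class would be about -44 kcal/mol in place of -33.6 kcal/mol. At ωB97M-V/def2-TZVP the median reaction energy for the 1,3-dipolar cycloaddition of nitrous oxide to an alkene would be about -5 kcal/mol in place of +0.9 kcal/mol, so over half of the steps counted for it are downhill, not uphill.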